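When a five-membered ring closes from two separate molecules, which of the two new bonds does the path make first, and how high is the climb? In the reaction `CC(C)[C:4]#[N+:6][O-:1].C[C:5](C=O)=[CH2:3]>>CC(C)[C:4]1=[N:6][O:1][C@:5](C)(C=O)[CH2:3]1`, partner A is `CC(C)[C:4]#[N+:6][O-:1]`, which bears O1, C4 and N6, and partner B is `[CH2:3]=[C:5](C)C=O`, which bears C3 and C5. The drawn structures show what has to happen. C4-C3 forms and O1-C5 forms, so a ring of five atoms appears in the product. C4-N6 drops to a double bond and C3-C5 drops to a single bond. C4 carries an isopropyl group. C3 is an unsubstituted methylene end, whereas C5 carries both a methyl group and the aldehyde group. The two ends of each partner are therefore unlike, and the question is how this shows at the saddle point, where the reacting atoms form a ring of five atoms and the aldehyde carbonyl group is s-cis to the reacting C3-C5 double bond. The optimised structure has 2.16 Å for C4-C3 and 2.46 Å for O1-C5 at the transition state. How do these distances translate into bonding? Here the charges are IAO charges and the bond orders are of Wiberg's kind, in the IAO basis. On that footing, the bond order of C4-C3 at the transition state, 0.31, is larger than that of O1-C5, 0.15. As for the sequence, along the path C4-C3 changes before O1-C5, and along the path the bonds change in one stage. Where between the two ends does the saddle point lie? On average the two forming bonds stand at 24% of their change in bond order at the transition state, and the transition state is early. Which partner gives electrons? Among the frontier orbitals, the gap from the HOMO of partner A to the LUMO of partner B at B3LYP-D3(BJ)/def2-SVP, 4.9 eV, is smaller than the gap from the HOMO of partner B to the LUMO of partner A at B3LYP-D3(BJ)/def2-SVP, 7.7 eV, and partner A has given up 0.04 e of charge at the transition state. The energies remain, and unless something else is named, an energy here is an electronic energy at B3LYP-D3(BJ)/def2-SVP in the gas phase, and a barrier is counted from the complex of the two partners. For the climb the calculation finds a barrier in electronic energy above the complex of the two partners at B3LYP-D3(BJ)/def2-SVP in the gas phase that comes to 12.4 kcal/mol. The step ends with a -33.7 kcal/mol reaction energy in electronic energy between the minima at the two ends of the path at B3LYP-D3(BJ)/def2-SVP in the gas phase. For steps of this kind the more reliable ωB97M-V/def2-TZVP puts the reaction energy about 10 kcal/mol lower than B3LYP-D3(BJ)/def2-SVP does, which would make it about -44 kcal/mol for this step.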